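`C/[CH:2]=[CH:8]/[CH:4]=[CH2:1].N#CCOC(=O)[CH:5]=[CH2:3]`

Two new bonds have to be made: C1-C5 forms and C2-C3 forms. The diene `C/[CH:2]=[CH:8]/[CH:4]=[CH2:1]` offers its methylene end C1 and its methyl-bearing end C2; the alkene `N#CCOC(=O)[CH:5]=[CH2:3]` offers C5, the carbon that carries the cyanomethyl ester group, and its methylene end C3. In the drawn structures C1-C4 drops to a single bond, C8-C2 drops to a single bond and C5-C3 drops to a single bond, while C4-C8 rises to a double bond. The product `C[C@H:2]1[CH:8]=[CH:4][CH2:1][C@@H:5](C(=O)OCC#N)[CH2:3]1` is a cyclohexene with the methyl group on C2 and the ester group on C5. At the saddle point the reacting atoms form a ring of six atoms, the diene is s-cis and the approach is endo. The saddle point and the minima on both sides were optimised at B3LYP-D3(BJ)/def2-SVP in the gas phase; every other level is a single point on those structures.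

How high is the barrier at the level of the geometries, and what does each other level give for it? What does each level give for the reaction energy? A convention comes before any number: unless something else is named, an energy here is an electronic energy at B3LYP-D3(BJ)/def2-SVP in the gas phase, and a barrier is counted from the separated molecules.

For the climb to this saddle point, with the saddle point and the minima on both sides kept as optimised at B3LYP-D3(BJ)/def2-SVP, the barrier in electronic energy above the separated molecules in the gas phase comes to 7.9 kcal/mol at B3LYP-D3(BJ)/def2-SVP, 12.1 kcal/mol at B3LYP-D3(BJ)/def2-TZVP, 9.9 kcal/mol at M06-2X/6-31G(d), 13.4 kcal/mol at M06-2X/def2-TZVP, 14.6 kcal/mol at ωB97M-V/def2-TZVP and 15.8 kcal/mol at ωB97X-D/def2-TZVP.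

The reaction energies come next, in the same order of levels. The level of the geometries gives a reaction energy of -44.2 kcal/mol in electronic energy between the separate, relaxed molecules of the two sides at B3LYP-D3(BJ)/def2-SVP in the gas phase. The next single point yields a reaction energy of -36.9 kcal/mol in electronic energy between the separate, relaxed molecules of the two sides at B3LYP-D3(BJ)/def2-TZVP//B3LYP-D3(BJ)/def2-SVP in the gas phase. Then comes a reaction energy of -50.0 kcal/mol in electronic energy between the separate, relaxed molecules of the two sides at M06-2X/6-31G(d)//B3LYP-D3(BJ)/def2-SVP in the gas phase. Beside it stands a reaction energy of -43.8 kcal/mol in electronic energy between the separate, relaxed molecules of the two sides at M06-2X/def2-TZVP//B3LYP-D3(BJ)/def2-SVP in the gas phase. The fifth level returns a reaction energy of -45.8 kcal/mol in electronic energy between the separate, relaxed molecules of the two sides at ωB97M-V/def2-TZVP//B3LYP-D3(BJ)/def2-SVP in the gas phase. The sixth has a reaction energy of -45.3 kcal/mol in electronic energy between the separate, relaxed molecules of the two sides at ωB97X-D/def2-TZVP//B3LYP-D3(BJ)/def2-SVP in the gas phase.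

What remains is the shift of the barrier against the level of the geometries, level by level. In electronic energy in the gas phase, the change from B3LYP-D3(BJ)/def2-SVP to B3LYP-D3(BJ)/def2-TZVP//B3LYP-D3(BJ)/def2-SVP raises the barrier, counted from the separated molecules, by 4.2 kcal/mol. In electronic energy in the gas phase, the change from B3LYP-D3(BJ)/def2-SVP to M06-2X/6-31G(d)//B3LYP-D3(BJ)/def2-SVP raises the barrier, counted from the separated molecules, by 2.0 kcal/mol. In electronic energy in the gas phase, the change from B3LYP-D3(BJ)/def2-SVP to M06-2X/def2-TZVP//B3LYP-D3(BJ)/def2-SVP raises the barrier, counted from the separated molecules, by 5.6 kcal/mol. In electronic energy in the gas phase, the change from B3LYP-D3(BJ)/def2-SVP to ωB97M-V/def2-TZVP//B3LYP-D3(BJ)/def2-SVP raises the barrier, counted from the separated molecules, by 6.7 kcal/mol. In electronic energy in the gas phase, the change from B3LYP-D3(BJ)/def2-SVP to ωB97X-D/def2-TZVP//B3LYP-D3(BJ)/def2-SVP raises the barrier, counted from the separated molecules, by 7.9 kcal/mol.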